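In `Fc1cc(F)cc([C:1]#[N+:8][CH2-:7])c1.CC[C:6](C(F)(F)F)=[O:4]>>CC[C@@:6]1(C(F)(F)F)[C:1](c2cc(F)cc(F)c2)=[N:8][CH2:7][O:4]1`, the carbon C1 carries a phenyl ring with two fluorine atoms and is bonded to N8, which has a formal positive charge. N8 in turn carries the methylene end C7, which has a formal negative charge. On the other side, the carbonyl carbon C6 carries an ethyl group and a trifluoromethyl group, and the oxygen O4 is bonded to C6 alone. Partner A is `[CH2-:7][N+:8]#[C:1]c1cc(F)cc(F)c1`, which bears C1, C7 and N8, and partner B is `CC[C:6](=[O:4])C(F)(F)F`, which bears O4 and C6. As drawn, from left to right, this step is a 1,3-dipolar cycloaddition of a nitrile ylide to a carbonyl group.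

Reading the two sides against each other, two bonds form: C1-C6 joins the carbon bearing the ring to the carbonyl carbon, and C7-O4 joins the methylene end to the oxygen. C6-O4 drops to a single bond, and C1-N8 drops from a triple to a double bond. The drawn product has a five-membered ring that contains one oxygen and one nitrogen, and its carbon-nitrogen double bond stands next to the ring carbon bearing the ethyl and trifluoromethyl groups.

The structures leave several questions open. Do the two new bonds grow at one pace, or has one of them come further at the transition state? Which partner gives electrons to the other? What does it cost to bend each partner into its shape at the saddle point, and how high is the barrier?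

In what comes, bond orders are Wiberg bond orders in the IAO basis and charges are IAO charges, at B3LYP-D3(BJ)/def2-SVP. The saddle point, with a single imaginary frequency of 207i cm-1, is the place to look. Its geometry has 2.17 Å for C1-C6 and 2.36 Å for C7-O4 at the transition state. Beside these distances stand a C1-C6 distance of 1.55 Å at the product end of the path and a C7-O4 distance of 1.42 Å. How far has each new bond come in bond order? The optimised structure has C1-C6 with a bond order of 0.35 at the transition state and C7-O4 with a bond order of 0.16. C1-C6 stands at 30% of its change in bond order, and C7-O4 stands at 15% of its change in bond order. At the transition state, C7-O4 is less advanced than C1-C6. Among the bonds already present, the same structure has C6-O4 with a bond order of 1.59 at the transition state and C7-N8 with a bond order of 1.61. This is an early transition state.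

Energies now enter, and unless the sentence names something else, read every energy as free energy (harmonic, 1 M) at ωB97M-V/def2-TZVP on geometries from B3LYP-D3(BJ)/def2-SVP in the gas phase and every barrier as measured from the separated molecules. Which partner gives electrons? Partner A has given up 0.30 e of charge at the transition state, and partner B has taken up 0.30 e of charge at the transition state. On the frontier orbitals, the gap from the HOMO of partner A to the LUMO of partner B at B3LYP-D3(BJ)/def2-SVP, 4.2 eV, is smaller than the gap from the HOMO of partner B to the LUMO of partner A at B3LYP-D3(BJ)/def2-SVP, 5.9 eV. What does the bending cost? The electronic distortion energy of partner A at B3LYP-D3(BJ)/def2-SVP in the gas phase, 9.5 kcal/mol, and that of partner B, 10.4 kcal/mol, are about the same. Against that cost stands an electronic interaction energy of -28.2 kcal/mol between the two distorted partners at the transition state at B3LYP-D3(BJ)/def2-SVP in the gas phase.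

How high is the barrier, then? The calculation gives a barrier of 9.0 kcal/mol in free energy (harmonic, 1 M) above the separated molecules at ωB97M-V/def2-TZVP//B3LYP-D3(BJ)/def2-SVP in the gas phase. And where does the step end? Closing the ring comes with a reaction energy that comes to -45.0 kcal/mol in free energy (harmonic, 1 M) between the separate, relaxed molecules of the two sides at ωB97M-V/def2-TZVP//B3LYP-D3(BJ)/def2-SVP in the gas phase.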